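How does this step go, bond by bond: `O=C(N)N(c1[c:3]c(CC(c2ccccc2)c2ccccc2)ccn1)C[CH:8]=[CH2:2]>>C(c1ccccc1)(c1ccccc1)Cc1[c:3]2c(ncc1)N(C(=O)N)C[CH:8][CH2:2]2`?

Let us take it slowly, from the drawing. One bond has to form, C2-C3, and the drawing shows none that breaks. C2-C8, the double bond of the allyl group in the reactant, falls to a single bond in the product. In the reactant the unpaired electron sits on C3, a carbon of the pyridine ring. In the product C3 is bonded to C2, the terminal carbon of the allyl group, and the unpaired electron sits on C8.

The reaction is a six-membered ring closure by an aryl radical on an allyl group.

Now look at what stands around the reacting atoms. One neighbour of C3 in the pyridine ring is the carbon that bears the urea nitrogen, and that nitrogen also carries the allyl group, with a methylene group between it and C8. The other neighbour of C3 bears the diphenylethyl group.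

Two questions are open about the transition state. How far apart are C2 and C3 there, and how long is C2-C8? The computation yields a C2-C3 separation of 2.31 Å at the saddle point and a C2-C8 distance of 1.34 Å in the transition structure.

What stands beside that picture? The allyl double bond of the reactant has a C2-C8 distance of 1.32 Å at the path's reactant end. The closed ring has a C2-C3 separation of 1.51 Å at the end of the path and a C2-C8 distance of 1.48 Å at the product end.

Next comes the energy, and here you need the convention: energies are gas-phase electronic energy, counted from the path's first minimum. A neural network potential named OrbMol v2 yielded both geometries and energies.

How large is the barrier? This step has a barrier of 7.6 kcal/mol. The barrier rests on one starting conformer.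

And where does the step finish? The computation shows a reaction energy that comes to -36.2 kcal/mol between the path's two minima. The potential was trained to match ωB97M-V/def2-TZVPD.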